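`C/[C:3](N)=[C:4](/O)[CH2:8][CH:9]=O`

Look at the bonds before anything else. C3-C9 forms and C8-C9 breaks, and that is the whole traffic in single bonds. Who is moving? The formyl carbon C9, with its oxygen still on it, leaves the methylene carbon C8 and ends up on C3, the carbon that bears the methyl and the amino group. Write the step out and you see it: `C/[C:3](N)=[C:4](/O)[CH2:8][CH:9]=O>>C[C:3](N)([CH:9]=O)[C:4](O)=[CH2:8]`.

What happens to the double bond meanwhile? In the reactant `C/[C:3](N)=[C:4](/O)[CH2:8][CH:9]=O` it is drawn between C3 and C4. C4-C3 drops to a single bond. C8-C4 rises to a double bond. In the product `[CH2:8]=[C:4](O)[C:3](C)(N)[CH:9]=O` C8 is a terminal methylene and C4 still carries its hydroxyl group.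

Which atoms take part at the saddle point? C3, C4, C8 and C9, and there the reacting atoms form a ring of four atoms.

Now you need an energy, and with it a convention. Here it is: the level is B3LYP-D3(BJ)/def2-SVP in the gas phase and the energies are given in electronic energy, unless something else is named; a barrier is counted from the minimum at the reactant end of the path. The saddle point and the minima on both sides were optimised at that level, and every other level named below is a single point on those geometries.

Two things are open. How high is the barrier for this shift of the formyl group? And how much does the number you quote depend on the level you name beside it?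

Now take the shifts. What does the change of level do to the barrier? The finding is that in electronic energy in the gas phase, the change from B3LYP-D3(BJ)/def2-SVP to M06-2X/def2-TZVP//B3LYP-D3(BJ)/def2-SVP raises the barrier, counted from the minimum at the reactant end of the path, by 1.2 kcal/mol. And for the remaining one? Computed the same way, in electronic energy in the gas phase, the change from B3LYP-D3(BJ)/def2-SVP to ωB97M-V/def2-TZVP//B3LYP-D3(BJ)/def2-SVP raises the barrier, counted from the minimum at the reactant end of the path, by 2.0 kcal/mol.

With the shifts in your notes, you can write down the barriers themselves: on the geometries optimised at B3LYP-D3(BJ)/def2-SVP, the saddle point's and those of the minima on both sides, the barrier in electronic energy above the minimum at the reactant end of the path in the gas phase comes to 53.5 kcal/mol at B3LYP-D3(BJ)/def2-SVP, 54.5 kcal/mol at B3LYP/def2-SVP, 54.7 kcal/mol at M06-2X/def2-TZVP and 55.5 kcal/mol at ωB97M-V/def2-TZVP.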